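Read off the drawing, `N1(CCN(CC1)c1ccc(cc1)Cl)Cc1cc(CN2CCN(CC2)c2ccc(cc2)Cl)c(F)[c:6]c1OC[CH:4]=[CH2:9]>>c1(c(F)[c:6]2c(OC[C@@H:4]2[CH2:9])c(CN2CCN(c3ccc(cc3)Cl)CC2)c1)CN1CCN(CC1)c1ccc(Cl)cc1` puts the radical centre C6 on a ring carbon flanked by the fluorine-bearing carbon and the carbon that carries the allyl ether oxygen. C4 is the internal alkene carbon of that allyl group, joined to the oxygen through one methylene group, and C9 is its terminal methylene carbon. The two piperazinylmethyl arms stand on two further ring carbons. The drawing shows an attack of an aryl radical on an allyl group that makes a five-membered ring. C4-C6 forms. C9-C4 becomes single. In the product, the radical sits on C9.

The forecaster reasoned that a strong carbon-carbon bond would replace a pi bond and that a reactive aryl radical would give way to a more stable alkyl radical. The forecaster concluded that the step should be strongly exothermic, with an early transition state. The forecaster expected the fluorine to make the radical slightly more electrophilic and the piperazinylmethyl arms to act as spectators. The forecaster reasoned that the barrier would come mainly from torsional reorganization of the tether and from closing the ring. An early transition state should have a long forming bond, well beyond a normal single bond. The tether might pull that bond slightly shorter than in an intermolecular addition.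

The computed structure shows a C4-C6 distance of 2.37 Å at the transition state and a C9-C4 distance of 1.34 Å at the transition state. The guess of 2.32 Å for C4-C6 turned out 0.05 Å too short. Two further distances frame this geometry: a C9-C4 distance of 1.32 Å at the start of the path and a C9-C4 distance of 1.49 Å at the path's end. The reference for C4-C6 is a C4-C6 distance of 1.52 Å at the path's product end.

One convention applies to the energies: values are gas-phase electronic energy, counted from the path's first minimum. A neural network potential named OrbMol v2 supplied energies and geometries. The step has a 3.0 kcal/mol barrier. The blind guess of 5.5 kcal/mol for the barrier proved 2.5 kcal/mol too high. The calculation pairs this with a reaction energy of -36.3 kcal/mol, between the path's two minima. The path began from a single starting conformer. The potential mimics ωB97M-V in def2-TZVPD.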